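Bonds to make and break, by label, in `C[C:7](/[CH:9]=[C:3](/Oc1ccccc1)[CH:5]=[CH2:1])=[C:6]=O>>C[C:7]1=[CH:9][C:3](Oc2ccccc2)=[CH:5][CH2:1][C:6]1=O`: C6-C1 has to be made, nothing has to break outright.

The step drawn here, read from left to right, is a six-electron ring closure of a dienylketene to a cyclohexa-2,4-dienone.

Left side first, an open chain. The ketene end is C6, double-bonded to oxygen and to C7. C6 carries no hydrogen. C7 carries a methyl group and links to C9, a carbon with one hydrogen. C9 is double-bonded to C3. C3 carries a phenoxy group through its ether oxygen and links to C5, which also has one hydrogen. C5 is double-bonded to C1, the methylene end of the chain, with two hydrogens.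

Right side: a six-membered ring of carbons, with the phenyl ring of the phenoxy group hanging off it through oxygen. The new bond C6-C1 closes that ring, joining the ketene carbon to the methylene end. Now for the drawn bond changes. C6-C7 drops to a single bond. C7-C9 rises to a double bond. C9-C3 drops to a single bond. C3-C5 rises to a double bond. C5-C1 drops to a single bond.

In the product, C6 is a ring ketone carbon, with the methyl-bearing C7 on one side and the ring methylene C1 on the other. The phenoxy-bearing C3 lies three bonds from C6 whichever way round the ring you count.

The energies are electronic, in the gas phase; each reaction energy is taken between the minima at the two ends of the path; the geometries come from B3LYP-D3(BJ)/def2-SVP and stay the same at both levels.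

From B3LYP-D3(BJ)/def2-SVP to B3LYP-D3(BJ)/def2-TZVP this step's reaction energy goes from -34.0 kcal/mol to -31.2 kcal/mol, a shift of +2.8 kcal/mol.

In this class, with 67 steps counted, shifts run from +2.2 kcal/mol to +3.1 kcal/mol in eight cases of ten, with a median of +2.7 kcal/mol; among those counted, this step lies inside that span.

Given a further step of the class, its reaction energy at B3LYP-D3(BJ)/def2-SVP plus 2.7 kcal/mol stands for the one at B3LYP-D3(BJ)/def2-TZVP, usually to within 0.5 kcal/mol, as far as that span reaches from the median; such a margin covers the move from one level to the other and says nothing of the error left at the second.

On this step: -34.0 kcal/mol plus 2.7 kcal/mol gives -31.3 kcal/mol; at B3LYP-D3(BJ)/def2-TZVP the calculation gives -31.2 kcal/mol; the difference, 0.1 kcal/mol, is inside the margin.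

How often such an estimate holds was counted on some computed cases of the class; for further cases it may hold less often.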